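In `C[C:4]1=[CH:9][C:6](=O)[C@@H:2]1C1OCCO1>>C/[C:4]([CH:9]=[C:6]=O)=[CH:2]\C1OCCO1`, a methyl group stands on C4, a ketone oxygen on C6, and on C2 a dioxolane ring, joined through its carbon between the two oxygens, along with one hydrogen. The step drawn here, read from left to right, is an electrocyclic ring opening of a cyclobutenone to a vinylketene. The left side is one molecule, a four-membered carbon ring that holds a ring double bond and a ketone. The right side is also one molecule, an open chain that ends in a ketene, whose terminal carbon has a double bond to carbon and a double bond to oxygen. C6-C2 breaks: this is the ring bond between the carbonyl carbon and the carbon that holds the dioxolane ring. No bond forms between atoms that were apart on the left. Between atoms that stay joined, the drawing shows changes as well. C9-C4, the ring double bond of the reactant, drops to a single bond. C6-C9 rises to a double bond and completes the ketene. C4-C2 rises to a double bond, which links the carbon bearing the methyl group to the carbon bearing the dioxolane ring. C2 is a stereocentre on the left, with one configuration drawn. On the right, the drawing gives C4-C2 a set geometry: the methyl group and the dioxolane ring stand on the same side of it, and the ketene arm on C9 stands opposite the dioxolane ring. Each reaction energy is the difference between the reactant and the product, each at its lowest located minimum: what the product side has, less what the reactant side has; the level is B3LYP-D3(BJ)/def2-SVP in the gas phase, for geometries and harmonic frequencies too; the class is one in which one molecule becomes another. This step's reaction energy: 2.0 kcal/mol in electronic energy, 0.8 kcal/mol with zero-point energy; the correction is -1.2 kcal/mol. The correction is a change in zero-point energy, the energy that every vibration keeps even at absolute zero: no molecule is gained or lost here, so the correction reflects stiffer or softer vibrations, not more or fewer of them. Class aside, over 14,077 computed steps in which one molecule becomes another, none larger than 26 non-hydrogen atoms, the corrections have their median at 0.0 kcal/mol; -0.9 kcal/mol to +1.8 kcal/mol holds four in five; for a step whose class is not counted, that gives: the electronic reaction energy as it stands, margin 1.8 kcal/mol. In this class by itself 919 steps are counted: a median correction of -1.0 kcal/mol, with four in five from -1.3 kcal/mol to -0.6 kcal/mol; this step lies inside that range. The reaction energy with zero-point energy of a further step of this class is estimated by its electronic reaction energy less 1.0 kcal/mol, the margin being 0.4 kcal/mol (how far that range reaches from its median); a margin here is on the correction alone, not on the reaction energy's own accuracy. Worked on this step, the rule by the count of molecules keeps 2.0 kcal/mol; computed: 0.8 kcal/mol; 1.2 kcal/mol apart, inside the count's margin of 1.8 kcal/mol. The class's rule, worked likewise: 2.0 kcal/mol less 1.0 kcal/mol gives 1.0 kcal/mol, 0.2 kcal/mol from the computed 0.8 kcal/mol, inside the class's margin of 0.4 kcal/mol; on this step the class's rule is the closer of the two.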